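Here is all the forecaster had to look at: `CC[N:3]=[N+:6]=[N-:8].C[C:7]#[C:5]c1cccnc1>>CC[n:3]1[n:6][n:8][c:5](-c2cccnc2)[c:7]1C`. The forecaster thought that the alkyne would have to bend and that the azide would have to distort before any new bond could form. The step drawn here, read from left to right, is a 1,3-dipolar cycloaddition of an azide to an alkyne. Partner A is `CC[N:3]=[N+:6]=[N-:8]`, which bears N3, N6 and N8, and partner B is `C[C:7]#[C:5]c1cccnc1`, which bears C5 and C7.

Read the drawing with me. What does each atom carry? N3 carries the ethyl group, C7 carries a methyl group, and C5 carries the pyridine ring. Which atoms have to meet? N3 bonds to C7 and N8 bonds to C5, and these two new bonds close a five-membered ring of N3, N6, N8, C5 and C7.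

How hard should the step be? The forecaster reasoned that neither partner would be strongly activated. It thought that the methyl group on C7 would hinder the approach a little, while it expected mild help for C5 from conjugation with the pyridine ring. The forecaster judged the barrier from these points alone.

What about the new bonds? The forecaster mistook the terminal nitrogen N8 for the more nucleophilic end, which in an azide is the substituted nitrogen N3, and argued that conjugation would help C5. On that reasoning, N8-C5 should be the shorter bond at the transition state. N3-C7 should be the longer one, because the ethyl group on N3 would press on the methyl group on C7.

And the look of the transition state? The forecaster reasoned that both forming bonds would still be stretched and that the partners would be only moderately bent. It concluded that the transition state should be central.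

Time to turn to the calculation, and first to its terms: the level is ωB97M-V/def2-TZVP//B3LYP-D3(BJ)/def2-SVP in the gas phase and the energies are given in electronic energy with zero-point energy, unless something else is named; a barrier is counted from the complex of the two partners. How high is the climb from the complex? The barrier in electronic energy with zero-point energy above the complex of the two partners in the gas phase, always with the saddle point and the minima on both sides as optimised at B3LYP-D3(BJ)/def2-SVP, comes to 22.3 kcal/mol at B3LYP-D3(BJ)/def2-SVP, 21.6 kcal/mol at B3LYP-D3(BJ)/6-31G(d), 28.1 kcal/mol at M06-2X/def2-TZVP, 28.3 kcal/mol at ωB97X-D/def2-TZVP and 25.9 kcal/mol at ωB97M-V/def2-TZVP. The blind forecast of 27.0 kcal/mol for the barrier in electronic energy with zero-point energy above the complex of the two partners at ωB97M-V/def2-TZVP//B3LYP-D3(BJ)/def2-SVP in the gas phase came out 1.1 kcal/mol too high, which counts as a hit. Where does the path end? Past the saddle point lies a reaction energy in electronic energy with zero-point energy between the minima at the two ends of the path at ωB97M-V/def2-TZVP//B3LYP-D3(BJ)/def2-SVP in the gas phase that comes to -65.5 kcal/mol.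

Now go back to the saddle point itself, the structure with a single imaginary frequency of 396i cm-1. Take the new bond at the ethyl-bearing nitrogen: the optimised structure has an N3-C7 distance of 2.20 Å at the transition state. The forecast of 2.30 Å for N3-C7 came out 0.10 Å too long, which counts as a hit. Then comes the new bond at the pyridine-bearing carbon, with an N8-C5 distance of 2.22 Å. The forecast of 2.15 Å for N8-C5 came out 0.07 Å too short, which counts as a hit. For comparison, you find an N3-C7 distance of 1.36 Å at the product end of the path and an N8-C5 distance of 1.37 Å.

How far have the bonds come? The bond orders are of Wiberg's kind, in the IAO basis and the charges are IAO charges, at B3LYP-D3(BJ)/def2-SVP. The saddle point has N3-C7 with a bond order of 0.27 at the transition state and N8-C5 with a bond order of 0.28. Inside the azide and the alkyne you find N3-N6 with a bond order of 1.46, N6-N8 with a bond order of 2.12 and C7-C5 with a bond order of 2.42. At the transition state, N3-C7 and N8-C5 are about equally far along. The two forming bonds have made 21% of their change in bond order on average at the transition state. The blind forecast that the transition state would be central does not hold: this is an early transition state.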